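Which bonds have to be made, and which have to lose order, in `C/[N:8]=[N+:2](\C)[N-:5]C1CCC1.FC(F)(F)[C:6]#[CH:4]>>C[N:8]1[N:2](C)[N:5](C2CCC2)[CH:4]=[C:6]1C(F)(F)F`? N8-C6 and N5-C4 are the two new bonds. N8-N2 drops to a single bond, and C6-C4 drops from a triple to a double bond. As drawn, from left to right, this step is a 1,3-dipolar cycloaddition of an azimine to an alkyne.

What is the azimine? `C/[N:8]=[N+:2](\C)[N-:5]C1CCC1` is an open chain of three nitrogens, N8, N2 and N5. N8 carries a methyl group and is double-bonded to N2. N2 carries another methyl group and the formal positive charge, and a single bond joins it to N5. N5 carries the formal negative charge and a cyclobutyl group, a ring of four carbons attached through one of them. The two ends of the chain are N8 and N5.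

What is the alkyne? `FC(F)(F)[C:6]#[CH:4]` has its triple bond between C6 and C4. C6 carries the trifluoromethyl group, with three fluorines on one carbon. C4 is the terminal carbon and carries one hydrogen.

Which end of the chain meets which carbon? As drawn, N8 bonds to C6, the carbon bearing the trifluoromethyl group, and N5 bonds to C4, the carbon bearing the hydrogen.

What do the reacting atoms form at the saddle point? There, N8, N2, N5, C4 and C6 form a ring of five atoms.

What is new in the product? `C[N:8]1[C:6](C(F)(F)F)=[CH:4][N:5](C2CCC2)[N:2]1C` holds a new ring of three nitrogens and two carbons, with its one double bond between C6 and C4. All three nitrogens are neutral as drawn, and each ring atom keeps the group it brought, which places the trifluoromethyl group on the ring atom next to the methyl-bearing N8.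

Barriers from the separated molecules, in electronic energy, in the gas phase, on geometries optimised at B3LYP-D3(BJ)/def2-SVP. The barrier of this step: 14.7 kcal/mol at B3LYP/def2-SVP; 6.1 kcal/mol at B3LYP-D3(BJ)/def2-SVP; the move, -8.6 kcal/mol. Of its class 255 steps are computed alike: for them that move has a median of -8.8 kcal/mol, and eight of ten lie between -10.2 kcal/mol and -7.4 kcal/mol: this step lies inside that span. Add the class's median to a barrier at B3LYP/def2-SVP: in eight of ten or more of these steps the sum lay within 1.4 kcal/mol of the barrier at B3LYP-D3(BJ)/def2-SVP; on a next step of the class allow for as much. Tried on this step: 5.9 kcal/mol expected, 6.1 kcal/mol found at B3LYP-D3(BJ)/def2-SVP: off by 0.2 kcal/mol, inside the allowance.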